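Take the ring of atoms in which the bonds change, and take it from the reaction as drawn: `Cl/[CH:9]=[CH:1]/[CH:5]=[CH2:8].CC(C)C(=O)[CH:7]=[CH2:2]>>CC(C)C(=O)[C@H:7]1[C@@H:9](Cl)[CH:1]=[CH:5][CH2:8][CH2:2]1`. Six atoms make up that ring at the transition state: C8, C5, C1, C9, C7 and C2. Two bonds form: C8-C2 is one new bond, C9-C7 the other. C5-C1 rises to a double bond. C8-C5 drops to a single bond, C1-C9 drops to a single bond, and C2-C7 drops to a single bond. The step drawn here, read from left to right, is a Diels-Alder reaction. The saddle point is endo, with the ketone's carbonyl group s-cis to the reacting C2-C7 double bond.

A sceptic asks what "the barrier" of this saddle point means before trusting any figure. Which kind of energy is meant? Counted from what? The terms come before the number: here the level is ωB97M-V/def2-TZVP//B3LYP-D3(BJ)/def2-SVP in the gas phase, energies are told in electronic energy and a barrier is measured from the separated molecules, save where something else is named. Under those terms the saddle point stands at a 14.5 kcal/mol barrier at ωB97M-V/def2-TZVP//B3LYP-D3(BJ)/def2-SVP in the gas phase, in electronic energy, above the separated molecules.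

Is that the whole story? Each kind of energy has to be asked in turn. Zero-point energy is the next question, and the saddle point carries a 16.6 kcal/mol barrier at ωB97M-V/def2-TZVP//B3LYP-D3(BJ)/def2-SVP in the gas phase, in electronic energy with zero-point energy, above the separated molecules. The enthalpy of activation is the heat needed, at constant pressure, to bring the starting molecules to the transition state. The step then has a 15.6 kcal/mol barrier at ωB97M-V/def2-TZVP//B3LYP-D3(BJ)/def2-SVP in the gas phase, in enthalpy, above the separated molecules. Here the sceptic has to ask how the next figure is built. One treatment yields a 30.3 kcal/mol barrier at ωB97M-V/def2-TZVP//B3LYP-D3(BJ)/def2-SVP in the gas phase, in free energy (harmonic, 1 atm), above the separated molecules. A second treatment yields a 30.8 kcal/mol barrier at ωB97M-V/def2-TZVP//B3LYP-D3(BJ)/def2-SVP in the gas phase, in free energy (low modes after Grimme, 1 atm), above the separated molecules. Does the standard state count for anything? The other standard state brings a 28.9 kcal/mol barrier at ωB97M-V/def2-TZVP//B3LYP-D3(BJ)/def2-SVP in the gas phase, in free energy (low modes after Grimme, 1 M), above the separated molecules.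

One question stays open: from where is the barrier counted? Two partners offer two zeros, the separated molecules and the complex that they form. The second zero gives a 17.5 kcal/mol barrier at ωB97M-V/def2-TZVP//B3LYP-D3(BJ)/def2-SVP in the gas phase, in electronic energy, above the complex of the two partners. The same zero carries a 20.8 kcal/mol barrier at ωB97M-V/def2-TZVP//B3LYP-D3(BJ)/def2-SVP in the gas phase, in free energy (low modes after Grimme, 1 atm), above the complex of the two partners. How far apart do the two zeros lie? Counted from the complex of the two partners the barrier in electronic energy at B3LYP-D3(BJ)/def2-SVP in the gas phase is 5.1 kcal/mol higher than counted from the separated molecules. The depth of the complex is no sharp number here: in a double-zeta basis close partners borrow each other's basis functions, and that lowers both the complex and the transition state by a few kcal/mol against the separated molecules.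

Where does the step lead? The step has a reaction energy of -42.3 kcal/mol at ωB97M-V/def2-TZVP//B3LYP-D3(BJ)/def2-SVP in the gas phase, in electronic energy, between the minima at the two ends of the path. The same step shows a reaction energy of -40.3 kcal/mol at B3LYP-D3(BJ)/def2-SVP in the gas phase, in electronic energy, between the minima at the two ends of the path.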